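`COc1ccccc1[N@+:4](C)([CH2:6][C:5]#[CH:9])[O-:7]`

One group on N4 is the whole difference between these two substrates: a 2-methoxyphenyl ring in `[CH:9]#[C:5][CH2:6][N@+:4](C)([O-:7])c1ccccc1OC` and a (methoxycarbonyl)methyl chain in `[CH:9]#[C:5][CH2:6][N@@+:4](C)([O-:7])CC(=O)OC`. Everything else is shared: N4 also carries a methyl group, the oxide oxygen O7 and a three-carbon chain running from C6 through C5 to the terminal carbon C9. Written out for the 2-methoxyphenyl member, the reaction is `COc1ccccc1[N@+:4](C)([CH2:6][C:5]#[CH:9])[O-:7]>>COc1ccccc1[N:4](C)[O:7][CH:9]=[C:5]=[CH2:6]`. The drawing for the (methoxycarbonyl)methyl member is the same apart from that group.

Reading the drawing, C9-O7 forms and C6-N4 breaks in the same step, so the chain moves from nitrogen to oxygen and attaches through its other end. C5-C6 rises to a double bond, and C5-C9 drops from a triple to a double bond. N4 loses its formal positive charge and O7 its negative one. The changed group sits directly on N4, an atom that loses a bond, and it shares that nitrogen with O7, the atom that gains one.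

That leaves plain questions for a chemist planning this rearrangement. How high is the barrier in each case? At the transition state, how long are the breaking and forming bonds, and how far has each come? Where does the step end?

Start with the barrier. What follows is electronic energy at ωB97M-V/def2-TZVP on geometries from B3LYP-D3(BJ)/def2-SVP in the gas phase, with each barrier counted from the reactant at its lowest located minimum, wherever nothing else is named. Going from the 2-methoxyphenyl member to the (methoxycarbonyl)methyl member raises the barrier in electronic energy above the reactant at its lowest located minimum at ωB97M-V/def2-TZVP//B3LYP-D3(BJ)/def2-SVP in the gas phase by 2.3 kcal/mol, from 22.3 kcal/mol to 24.6 kcal/mol. A second comparison of the two barriers sits beside it: the barrier in electronic energy above the reactant at its lowest located minimum at B3LYP-D3(BJ)/def2-SVP in the gas phase for the 2-methoxyphenyl member, 12.4 kcal/mol, is lower than that for the (methoxycarbonyl)methyl member, 15.8 kcal/mol.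

Next come the transition states, one bond at a time. Bond orders are Wiberg bond orders in the IAO basis, at B3LYP-D3(BJ)/def2-SVP. The changed group stands on N4, and the bond leaving that nitrogen is C6-N4. How long is it at the two saddle points? In the calculation, C6-N4 at the transition state of the (methoxycarbonyl)methyl member, 2.02 Å, is shorter than that bond at the transition state of the 2-methoxyphenyl member, 2.07 Å. How far has its bond order moved? Here the share of its change in bond order that C6-N4 has made at the transition state of the 2-methoxyphenyl member, 52%, and that at the transition state of the (methoxycarbonyl)methyl member, 50%, are about the same.

Then the other end of the chain: C9 has to reach O7, the oxygen held on N4. Is the new carbon-oxygen bond at the same stage in the two members? The optimised structures show that C9-O7 at the transition state of the 2-methoxyphenyl member, 2.45 Å, is longer than that bond at the transition state of the (methoxycarbonyl)methyl member, 2.26 Å. As for bond order, the share of its change in bond order that C9-O7 has made at the transition state of the 2-methoxyphenyl member, 15%, is smaller than that at the transition state of the (methoxycarbonyl)methyl member, 22%.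

Which bond is further along inside each member? At the transition state of the 2-methoxyphenyl member, C9-O7 is less advanced than C6-N4, and at the transition state of the (methoxycarbonyl)methyl member, C9-O7 is less advanced than C6-N4. Placed along the whole path, the transition state is early in both members.

And where does each reaction finish? The reaction energy in electronic energy between the reactant and the product, each at its lowest located minimum at ωB97M-V/def2-TZVP//B3LYP-D3(BJ)/def2-SVP in the gas phase for the (methoxycarbonyl)methyl member, -14.6 kcal/mol, is higher than that for the 2-methoxyphenyl member, -17.9 kcal/mol.

Does the C9-O7 distance at the transition state go along with the barrier in this pair?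

In this pair the lower barrier in electronic energy above the reactant at its lowest located minimum at ωB97M-V/def2-TZVP//B3LYP-D3(BJ)/def2-SVP in the gas phase goes with the longer C9-O7 distance at the transition state.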